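Take nothing on trust, and begin with what the drawing demands: in `C[C:6](C)=[S+:9][O-:5].FC(F)C[C:1]#[CH:4]>>C[C:6]1(C)[S:9][O:5][CH:4]=[C:1]1CC(F)F` the bonds to be made are C6-C1 and O5-C4. Nothing is drawn as broken outright. C6-S9 drops to a single bond, and C1-C4, triple on the left, stands double on the right. The step drawn here, read from left to right, is a 1,3-dipolar cycloaddition of a sulfine (a thiocarbonyl oxide) to an alkyne.

Check the drawing atom by atom. In the sulfine `C[C:6](C)=[S+:9][O-:5]`, C6 bears two methyl groups and is double-bonded to S9, and S9 holds O5, with a formal plus on S9 and a formal minus on O5. In the alkyne `[CH:4]#[C:1]CC(F)F`, C4 is the terminal carbon with its hydrogen, and C1 bears the difluoroethyl chain. In the product `C[C:6]1(C)[S:9][O:5][CH:4]=[C:1]1CC(F)F`, C6 is joined to C1 and O5 to C4, and the ring runs C6, S9, O5, C4, C1. C6 keeps both methyl groups, C4 keeps its hydrogen, and C1 keeps the chain. The formal charges on S9 and O5 are gone from the product as drawn.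

Terms come ahead of numbers: here the level is B3LYP-D3(BJ)/def2-SVP in the gas phase, energies are told in electronic energy and a barrier is measured from the complex of the two partners, save where something else is named. Likewise, the bond orders are of Wiberg's kind, in the IAO basis.

Now take the atoms that are to be joined, and hold each pair to account. How far from C1 is C6 on the climb, and how far from C4 is O5? 24% of the way along the stretch of the path in which the bonds change, the electronic energy at B3LYP-D3(BJ)/def2-SVP in the gas phase lies 22.5 kcal/mol above the complex of the two partners; C6-C1 measures 2.47 Å (bond order 0.16), O5-C4 measures 2.20 Å (0.19).

Where does the transition state lie? The transition state comes at 38% of the stretch of the path in which the bonds change.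

And how high is it? The climb comes out as a barrier of 25.0 kcal/mol in electronic energy above the complex of the two partners at B3LYP-D3(BJ)/def2-SVP in the gas phase. Beside it stands a barrier of 31.2 kcal/mol in electronic energy above the complex of the two partners at ωB97M-V/def2-TZVP//B3LYP-D3(BJ)/def2-SVP in the gas phase.

By bond order, how far have the new links between C6 and C1 and between O5 and C4 come at that saddle point? The two forming bonds have made 31% of their change in bond order at the transition state, on average: by that measure (under 40% early, over 60% late) it is early; where it lies on the way, in per cent of the stretch, is another measure.

The path runs in one stage.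

Return now to the same two pairs of atoms, since a sceptic wants them checked again at the far side of the saddle point. What lengths and bond orders do C6-C1 and O5-C4 show close to the end of the stretch? 98% of the way along the stretch of the path in which the bonds change, the electronic energy at B3LYP-D3(BJ)/def2-SVP in the gas phase lies 29.8 kcal/mol below the complex of the two partners; C6-C1 measures 1.66 Å (bond order 0.92), O5-C4 measures 1.41 Å (1.03).

From the point at 98% of that stretch the energy has 18.8 kcal/mol yet to fall to the minimum at the product end of the path. The calculation gives a reaction energy of -48.6 kcal/mol in electronic energy between the minima at the two ends of the path at B3LYP-D3(BJ)/def2-SVP in the gas phase. The def2-SVP basis is too small for the bonds of oxidised sulfur. B3LYP-D3(BJ)/def2-SVP puts this step's reaction energy too low: on the same geometries ωB97M-V/def2-TZVP gives -40.2 kcal/mol.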